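`Clc1ccc(/[CH:6]=[S+:3]/[O-:1])cc1.FC(F)(F)[C:4]#[CH:9]`

The ring of atoms in which the bonds change has five atoms: O1, S3 and C6 from one molecule, C4 and C9 from the other. The reaction as drawn is `Clc1ccc(/[CH:6]=[S+:3]/[O-:1])cc1.FC(F)(F)[C:4]#[CH:9]>>FC(F)(F)[C:4]1=[CH:9][C@H:6](c2ccc(Cl)cc2)[S:3][O:1]1`. One reactant, `[O-:1]/[S+:3]=[CH:6]/c1ccc(Cl)cc1`, has a chain of three reacting atoms, C6, S3 and O1. C6 carries one hydrogen and a phenyl ring with chlorine para to the point of attachment, and a double bond joins it to S3. S3 is drawn with a formal positive charge and is joined by a single bond to O1, which is drawn with a formal negative charge. The aryl group and O1 stand trans across the double bond between C6 and S3. The other reactant, `[CH:9]#[C:4]C(F)(F)F`, is a terminal alkyne. Its triple bond joins C9, which bears one hydrogen, to C4, which bears the trifluoromethyl group.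

Two new bonds join the molecules. C6-C9 forms between the carbon that bears the aryl group and the hydrogen-bearing carbon of the alkyne. O1-C4 forms between the oxygen end of the chain and the carbon that bears the trifluoromethyl group. In the same step, C6-S3 drops to a single bond and C9-C4 drops to a double bond. O1 and S3 are drawn with a single bond between them on both sides of the arrow.

The product, `FC(F)(F)[C:4]1=[CH:9][C@H:6](c2ccc(Cl)cc2)[S:3][O:1]1`, is a neutral five-membered ring. Read around from O1, the ring runs through S3, C6, C9 and C4 and returns to O1. The chlorophenyl group and one hydrogen remain on C6, which is now a saturated carbon bonded to S3 and C9 and is drawn as a stereocentre. C9 keeps its hydrogen. The trifluoromethyl group remains on C4, which is bonded to O1 and joined to C9 by the ring's double bond. S3 lies between C6 and O1 and carries no group outside the ring.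

As drawn, this reaction is a 1,3-dipolar cycloaddition of a sulfine (a thiocarbonyl oxide) to an alkyne; a card of that class is counted over 44 such reactions that we have computed ourselves, each with a path that joins its two ends; all of them are computed here along the path that bonds the substituted carbon of the alkyne to the oxygen end of the dipole, and vary in the group trans to the oxygen on the thiocarbonyl S-oxide's hydrogen-bearing carbon and in the group on the triple bond; the same holds of this reaction, which is not one of them. A barrier counts from the separated molecules; all energies are electronic, at ωB97M-V/def2-TZVP//B3LYP-D3(BJ)/def2-SVP in the gas phase. Eight of ten barriers of the card lie between 15.9 kcal/mol and 20.4 kcal/mol; the median, 17.9 kcal/mol, is the estimate for this reaction. As an estimate for a member left out, the median of the others has a mean absolute error of 1.3 kcal/mol; for 75% of the members it lies within two kcal/mol. Computed for this reaction itself, the barrier is 17.0 kcal/mol. This barrier lies inside the span in which eight of ten of the card's barriers lie. The estimate came out 0.9 kcal/mol too high, a miss about as large as the card's mean error of 1.3 kcal/mol. At the saddle point, C6-C9: between 2.06 Å and 2.24 Å in eight of ten of the card's reactions, 2.10 Å in their median, which is the estimate, 2.25 Å in the calculation, 0.15 Å apart; O1-C4: between 2.13 Å and 2.42 Å in eight of ten of the card's reactions, 2.36 Å in their median, which is the estimate, 2.09 Å in the calculation, 0.27 Å apart. Which of the two forming bonds is the longer, the estimate has wrong: it says O1-C4, the calculation C6-C9. The saddle point is early, judged by how far the bond changes have come.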